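The azide `N#CC[N:6]=[N+:5]=[N-:4]` carries a cyanomethyl group on N6, the nitrogen at one end of its three-nitrogen chain. N5 stands in the middle, and N4 at the other end is the bare terminal nitrogen. The cyano group is joined to N6 through a methylene carbon. The alkene `COC[CH:7]=[CH2:3]` has a methoxymethyl group on C7, and C3 is its methylene end. The ether oxygen is one atom removed from C7.

Each reagent thus offers two ends, and there are two ways of joining them. Two bonds form on either path, and the new ring holds five atoms: N4, N5, N6, C3 and C7. In both cases C7-C3 drops to a single bond and N6-N5 drops to a single bond. The substituted carbon at substituted nitrogen path joins C7 to N6 and C3 to N4: `N#CC[N:6]=[N+:5]=[N-:4].COC[CH:7]=[CH2:3]>>COC[C@H:7]1[N:6](CC#N)[N:5]=[N:4][CH2:3]1`. The substituted carbon at terminal nitrogen path joins C7 to N4 and C3 to N6: `N#CC[N:6]=[N+:5]=[N-:4].COC[CH:7]=[CH2:3]>>COC[C@@H:7]1[N:4]=[N:5][N:6](CC#N)[CH2:3]1`. In the product `COC[C@@H:7]1[CH2:3][N:4]=[N:5][N:6]1CC#N` the carbon with the methoxymethyl group is bonded to the nitrogen with the cyanomethyl group. In the product `COC[C@H:7]1[CH2:3][N:6](CC#N)[N:5]=[N:4]1` the methylene C3 stands between those two ring atoms.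

The forecaster reasoned that the dipole would keep its usual polarisation, but mistook N4 for the nucleophilic end and N6 for the end accepting density from the alkene; in an azide the substituted nitrogen is the nucleophilic end and the terminal nitrogen the electrophilic one. It reasoned that C3 would have the larger coefficient in both frontier orbitals and would be the more exposed position. On that basis the forecaster expected that the most natural pairing would be N4 with C3 and N6 with C7. The forecaster thought that placing C7 next to the nitrogen bearing the cyanomethyl group would carry a penalty, and that the flexible chains would keep it small. It reasoned that the alkene would be only weakly polarised, and that the cyano group would shift part of the control toward the other pairing. The forecaster expected that the electronic preference would still prevail and that the path pairing C7 with N6 would have the lower barrier. The forecaster guessed a figure for the gap as well.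

For what follows, the level is ωB97M-V/def2-TZVP//B3LYP-D3(BJ)/def2-SVP in the gas phase and the energies are given in electronic energy, unless something else is named; a barrier is counted from the separated molecules. On the direction of the gap, the blind forecast that the substituted carbon at substituted nitrogen path would have the lower barrier holds: the barrier in electronic energy above the separated molecules at ωB97M-V/def2-TZVP//B3LYP-D3(BJ)/def2-SVP in the gas phase on the substituted carbon at terminal nitrogen path, 17.5 kcal/mol, is higher than that on the substituted carbon at substituted nitrogen path, 13.7 kcal/mol. The blind forecast of 1.5 kcal/mol for the gap by which the substituted carbon at substituted nitrogen path would lie below the other, both barriers taken in electronic energy above the separated molecules at ωB97M-V/def2-TZVP//B3LYP-D3(BJ)/def2-SVP in the gas phase, came out 2.3 kcal/mol too small.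

The energies leave open what the two transition states look like. By bond order is meant the Wiberg bond order in the IAO basis, at B3LYP-D3(BJ)/def2-SVP. The next question is how far the two new bonds have come at each transition state, where the reacting atoms form a ring of five atoms. For the path joining N6 to C7 and N4 to C3, N6-C7 has made 31% of its change in bond order at the transition state of the substituted carbon at substituted nitrogen path, and N4-C3 has made 36% of its change in bond order. That path also shows a synchronicity of 0.92 at the transition state of the substituted carbon at substituted nitrogen path. For the path joining N6 to C3 and N4 to C7, N6-C3 has made 32% of its change in bond order at the transition state of the substituted carbon at terminal nitrogen path, and N4-C7 has made 34% of its change in bond order. Beside these stands a synchronicity of 0.97 at the transition state of the substituted carbon at terminal nitrogen path. Set side by side, the mean share of their change in bond order that the two forming bonds have made at the transition state of the substituted carbon at terminal nitrogen path, 33%, and that at the transition state of the substituted carbon at substituted nitrogen path, 34%, are about the same. As for position along the path, the transition state is early in both paths.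

The comparison of the two paths can now be stated. The substituted carbon at substituted nitrogen path is favoured over the substituted carbon at terminal nitrogen path, of the paths computed. Put as a difference, the barrier in electronic energy above the separated molecules at ωB97M-V/def2-TZVP//B3LYP-D3(BJ)/def2-SVP in the gas phase of the substituted carbon at substituted nitrogen path lies 3.8 kcal/mol below that of the substituted carbon at terminal nitrogen path.

What of the two ring products themselves? The reaction energy in electronic energy between the separate, relaxed molecules of the two sides at ωB97M-V/def2-TZVP//B3LYP-D3(BJ)/def2-SVP in the gas phase on the substituted carbon at terminal nitrogen path, -36.0 kcal/mol, and that on the substituted carbon at substituted nitrogen path, -36.8 kcal/mol, are about the same.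

A final pair of numbers comes from the method that supplied the geometries: the barrier in electronic energy above the separated molecules at B3LYP-D3(BJ)/def2-SVP in the gas phase on the substituted carbon at substituted nitrogen path, 6.6 kcal/mol, is lower than that on the substituted carbon at terminal nitrogen path, 11.6 kcal/mol.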